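This case begins with two molecules whose reacting atoms can be named from the drawing alone. The ketene `O=[C:8]=[CH:3]Br` carries a bromine atom and a hydrogen on C3, and C3 is doubly bonded to C8, which in turn is doubly bonded to its own oxygen. The aldehyde `[O:1]=[CH:9]CF` has its carbonyl carbon, C9, doubly bonded to O1; C9 also bears a hydrogen and a fluoromethyl group. The fluorine therefore stands on the carbon next to C9.

The product `O=[C:8]1[O:1][C@@H:9](CF)[C@H:3]1Br` contains a four-membered ring. Going round that ring, the atoms are C8, C3, C9 and O1. The bromine stays on C3 and the fluoromethyl group stays on C9. C8 keeps its own oxygen as a carbonyl oxygen and ends up bonded to two oxygens and to C3. C3 and C9 are both drawn as stereocentres.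

Comparing the two ends, two bonds form, C3-C9 and C8-O1. C3-C8 drops to a single bond, and C9-O1 drops to a single bond.

Three things stay open in the drawing. Where along the path does the transition state lie? How high is it? And do the two new bonds change together, or one after the other?

Bond orders are Wiberg bond orders in the IAO basis and charges are IAO charges. What follows is electronic energy at B3LYP-D3(BJ)/def2-SVP in the gas phase wherever nothing else is named, with each barrier counted from the complex of the two partners.

The two distances to watch are those between C3 and C9 and between C8 and O1. Where do these atoms stand at the crest of the energy profile? In the calculation, 27% into the stretch of the path in which the bonds change, the electronic energy at B3LYP-D3(BJ)/def2-SVP in the gas phase stands at 22.4 kcal/mol above the complex of the two partners; C3-C9 is 2.21 Å long (bond order 0.31), C8-O1 is 1.90 Å long (0.34). As for the place of the saddle point, the transition state comes at 27% of the stretch of the path in which the bonds change, and judged by how far the bond changes have come, the transition state is early.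

The height of the crest is the next matter. The computed profile has a barrier in electronic energy above the complex of the two partners at B3LYP-D3(BJ)/def2-SVP in the gas phase that comes to 22.4 kcal/mol, and beside it stands a barrier in electronic energy above the complex of the two partners at ωB97M-V/def2-TZVP//B3LYP-D3(BJ)/def2-SVP in the gas phase that comes to 24.2 kcal/mol.

Which of the two new bonds has come further at the saddle point? At the transition state, C3-C9 and C8-O1 are about equally far along.

The same two distances deserve a second look on the product side of the crest, where the four ring atoms can be followed again. On the computed path, 75% into the stretch of the path in which the bonds change, the electronic energy at B3LYP-D3(BJ)/def2-SVP in the gas phase stands at 5.5 kcal/mol below the complex of the two partners; C3-C9 is 1.65 Å long (bond order 0.91), C8-O1 is 1.41 Å long (0.93).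

Each new bond can also be traced on its own over the whole stretch. For the first of the pair, C3-C9 reaches half of its change at 37% of the stretch of the path in which the bonds change; for the second, C8-O1 reaches half of its change at 37% of that stretch.

What form does the change take over the whole path? Along the path the bonds change in one stage.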